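I read the drawn step, `c1c(ccc2c1nccc2NCCN1C(C(S/C1=N\C[CH:5]=[CH2:3])=O)=O)Cl.C1C(CCCC1)[C:2]#[N+:9][O-:1]>>[C:2]1(C2CCCCC2)=[N:9][O:1][C@@H:5]([CH2:3]1)C/N=C1/N(C(=O)C(=O)S1)CCNc1c2ccc(Cl)cc2ncc1`, and I begin with the groups on the reacting atoms. C3 is a terminal methylene carbon. C5 is its alkene neighbour and bears a methylene group. That methylene is bonded to the imine nitrogen of the ring. On the other partner, C2 bears the cyclohexyl ring and is bonded to N9. N9 carries the formal plus charge, and O1 carries the formal minus charge. The drawing shows a cycloaddition of a nitrile oxide to a terminal alkene.

I fix what must change. C3-C2 forms and C5-O1 forms. C3-C5 drops to a single bond. C2-N9 is drawn triple on the left and double on the right.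

Next come the forecaster's ideas. The forecaster saw the drawings, the bonds that change, the method and what was asked, and no number. The forecaster thought the alkene would feel the imine nitrogen and its ring only mildly across the methylene. It reasoned that the cyclohexyl group should change the barrier little. The forecaster argued that the nitrile oxide must bend at C2 and N9, and that this bending should cost much of the barrier. It reasoned that the quinoline, the amine hydrogen and the carbonyl groups could bind the nitrile oxide. It expected that binding to survive only in part at the transition state, which should raise the apparent barrier. The forecaster expected C3-C2 to be the shorter forming bond because terminal C3 should overlap well with C2. It reasoned that C5-O1 should be the longer one because C5 would carry the substituent and oxygen should bond later. Both geometries and energies stem from OrbMol v2, a neural network potential. The potential stands in for ωB97M-V/def2-TZVPD. Geometries and energies both carry a correction from a small network trained on related steps at the potential's target DFT level.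

Now I turn to the transition state. The optimised structure has 2.13 Å for C3-C2 and 2.25 Å for C5-O1 in the transition structure. For the carbon-carbon bond, the guess of 2.23 Å for C3-C2 proved 0.10 Å too long. The forecast of 2.38 Å for C5-O1 came out 0.13 Å too long.

I want bond orders next. The charges and the Wiberg bond orders were computed with GFN2-xTB. The forming bonds show a bond order of 0.30 for C3-C2 in the transition state, beside a bond order of 0.21 for C5-O1. In the reacting framework I find a bond order of 1.66 for C3-C5, a bond order of 2.10 for C2-N9 and a bond order of 1.35 for N9-O1. In the product I see a C3-C2 distance of 1.51 Å at the path's product end and a C5-O1 distance of 1.44 Å at the path's end.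

How high is the step? Numbers mean gas-phase electronic energy, measured from the complex of the two partners. I write down a 19.8 kcal/mol barrier. The blind guess of 17.0 kcal/mol for the barrier lay 2.8 kcal/mol too low. On the product side, I note an energy change of -42.8 kcal/mol between the two end minima. A single arrangement and conformer of the partners was followed, and a lower one may exist.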